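`C[Si](C)(C)[C:4](=[CH2:6])[CH2:3][O:5][S@@:8](C)=O>>C[Si](C)(C)[C:4]([CH2:6][S@:8](C)(=O)=[O:5])=[CH2:3]`

`CC(C)[C:4](=[CH2:6])[CH2:3][O:5][S@:8](C)=O>>CC(C)[C:4]([CH2:6][S@@:8](C)(=O)=[O:5])=[CH2:3]`

Each of the two reactions drawn here, read from left to right, is a [2,3] rearrangement of an allyl sulfinate to an allyl sulfone.

The trimethylsilyl member and the isopropyl member share the same frame: an allyl unit of C3, C4 and C6, with a terminal methylene at C6 double-bonded to C4, and with C3 carrying O5 of a methyl sulfinate, whose sulfur S8 bears a methyl group and a doubly bonded oxygen. In the same step, C6-S8 forms and C3-O5 breaks, so sulfur ends up on the other end of the allyl unit from where the oxygen started. C4-C3 rises to a double bond, C6-C4 drops to a single bond, and O5-S8 rises to a double bond. The one group changed sits on C4. The trimethylsilyl member has a trimethylsilyl group there, attached through silicon; the isopropyl member has an isopropyl group, attached through its central carbon. C4 itself neither gains nor loses a bond to sulfur or oxygen: it stands next to the atoms that do, bonded directly to C3 and C6. The products are allyl sulfones: S8 holds two oxygens and a methyl group and is bonded to C6, C3 is now the terminal methylene, and the group stays on C4.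

Gaps of 1.0 kcal/mol or less are left uncalled; both members' barriers are counted from the reactant at its lowest located minimum; both kinds of energy rest on the geometries computed at B3LYP-D3(BJ)/def2-SVP, and the harmonic frequencies are computed there too; every barrier below is computed at B3LYP-D3(BJ)/def2-SVP in the gas phase; a free energy here means 298.15 K and an ideal gas at 1 atm for every molecule.

In electronic energy the calculation gives 33.7 kcal/mol for the trimethylsilyl member and 34.9 kcal/mol for the isopropyl member: the two lie 1.2 kcal/mol apart, and the trimethylsilyl member has the lower barrier.

The trimethylsilyl member's barrier stands at 33.5 kcal/mol and the isopropyl member's at 34.5 kcal/mol in free energy; the gap, 1.0 kcal/mol, is too close to call.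

From electronic energy to free energy the trimethylsilyl member's barrier moves by -0.2 kcal/mol and the isopropyl member's by -0.4 kcal/mol: the gap (the isopropyl member's barrier less the trimethylsilyl member's) goes from +1.2 kcal/mol to +1.0 kcal/mol and so moves by 0.2 kcal/mol.

With 97 pairs of 65 reactions of this class counted, a gap moves by 0.7 kcal/mol in the median where a barrier moves by 0.5 kcal/mol (sizes alone), and by 1.4 kcal/mol or less in eight pairs of ten; of the 66 pairs whose gap is called in electronic energy, the order is kept in free energy by 44, turned round by none and too close to call for 22; this pair is among those counted.

As for a further pair of this class, the gap in free energy is estimated as the gap in electronic energy, plus or minus 1.4 kcal/mol in eight cases of ten; the barriers themselves move no further in this class: 0.5 kcal/mol in the median against 0.7 kcal/mol; these numbers are on the change of the kind of energy alone, not on how true the harmonic treatment is.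

With 0.2 kcal/mol, the move of this pair's gap lies within the 1.4 kcal/mol that eight of ten keep; the order of the two is called in electronic energy and too close to call in free energy.

How often such an estimate holds was counted on some computed cases of the class; for further cases it may hold less often.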